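In `C[C:6]#[N+:8][O-:2].CN(c1ccccc1)[C:7]#[N:4]>>CN(c1ccccc1)[c:7]1[o:2][n:8][c:6](C)[n:4]1`, a methyl group sits on C6, and C7 carries a nitrogen that bears a methyl group and a phenyl ring. As drawn, from left to right, this step is a 1,3-dipolar cycloaddition of a nitrile oxide to a nitrile. Partner A is `C[C:6]#[N+:8][O-:2]`, which bears O2, C6 and N8, and partner B is `CN([C:7]#[N:4])c1ccccc1`, which bears N4 and C7. In partner A, C6 is triply bonded to N8, and N8 is singly bonded to O2; the drawing places a formal positive charge on N8 and a formal negative charge on O2. In partner B, C7 is triply bonded to N4, a terminal atom with no group of its own. Two bonds must form, C6-N4 and O2-C7, and these close a five-membered ring of C6, N8, O2, C7 and N4. The drawing marks no bond as broken. In the product, the methyl group remains on C6, and the nitrogen with its methyl and phenyl groups remains on C7.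

Several questions stay open. Does the path pass through an intermediate? Do the two new bonds develop at one pace? How far has the saddle point come from the reactants? Which partner gives electrons, and what does it cost to bend each partner into shape?

In the calculation, the path has a single stage, and the saddle point is early. The reacting atoms form a ring of five atoms in the optimised saddle structure, which has 2.04 Å for C6-N4 and 2.34 Å for O2-C7 at the transition state. The same two contacts finish with a C6-N4 distance of 1.37 Å at the product end of the path and an O2-C7 distance of 1.35 Å.

How far have these contacts come as bonds? By bond order is meant the Wiberg bond order in the IAO basis, by charge the IAO charge, at B3LYP-D3(BJ)/def2-SVP. The saddle structure has a C6-N4 bond order of 0.30 at the transition state and an O2-C7 bond order of 0.19. The two forming bonds have made 21% of their change in bond order on average. As for the sequence, along the path O2-C7 lags behind C6-N4, with a synchronicity of 0.81 at the transition state. The bonds present in the partners show a C6-N8 bond order of 2.15 at the transition state, an N4-C7 bond order of 2.46 and an N8-O2 bond order of 1.33.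

What follows is electronic energy with zero-point energy at ωB97M-V/def2-TZVP on geometries from B3LYP-D3(BJ)/def2-SVP in the gas phase wherever nothing else is named, with each barrier counted from the separated molecules. Which partner gives electrons? On the frontier orbitals, the gap from the HOMO of partner B to the LUMO of partner A at B3LYP-D3(BJ)/def2-SVP, 7.0 eV, is larger than the gap from the HOMO of partner A to the LUMO of partner B at B3LYP-D3(BJ)/def2-SVP, 6.2 eV. The saddle structure carries a net charge of 0.01 e on partner A at the transition state and a net charge of -0.01 e on partner B at the transition state.

How high is the climb to this saddle point? The calculation gives a barrier of 12.9 kcal/mol in electronic energy with zero-point energy above the separated molecules at ωB97M-V/def2-TZVP//B3LYP-D3(BJ)/def2-SVP in the gas phase. What does the bending cost? The 19.9 kcal/mol of electronic energy to distort partner A, the 5.2 kcal/mol of electronic energy to distort partner B and the electronic interaction energy of -16.5 kcal/mol between them add up to the barrier of 8.6 kcal/mol in electronic energy above the separated molecules at B3LYP-D3(BJ)/def2-SVP in the gas phase. Where does the step end? The step ends with a reaction energy of -61.3 kcal/mol in electronic energy with zero-point energy between the separate, relaxed molecules of the two sides at ωB97M-V/def2-TZVP//B3LYP-D3(BJ)/def2-SVP in the gas phase.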